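`O=c1o[cH:5][cH:9][cH:3][cH:7]1.CCOC(=O)/[CH:1]=[CH:2]/C>>CCOC(=O)[C@@H:1]1[C@H:7]2C(=O)O[C@H:5]([CH:9]=[CH:3]2)[C@H:2]1C`

`O=c1o[cH:5][cH:9][cH:3][cH:7]1.CC(C)/[CH:1]=[CH:2]/C>>CC(C)[C@@H:1]1[C@H:7]2C(=O)O[C@H:5]([CH:9]=[CH:3]2)[C@H:2]1C`

Read from left to right, both reactions drawn here are of one class: each is a Diels-Alder reaction of a 2-pyrone with an alkene.

The pyrone is the same molecule in both reactions: a six-membered ring of five carbon atoms and one oxygen atom, with a carbonyl group on a carbon next to the ring oxygen. The remaining ring carbons run C5, C9, C3, C7, with C5 bonded to the ring oxygen and C7 bonded to the carbonyl carbon; C5 and C7 are the ends of the diene. The partner in both reactions is a trans alkene with the atoms C1 and C2, and C2 carries a methyl group. Two bonds form in each reaction, C7-C1 and C5-C2, and no bond breaks as drawn. In the same step C1-C2, C9-C5 and C7-C3 each drop to a single bond, and C3-C9 rises to a double bond. The one group that is changed sits on C1, an atom that takes part in a new bond: the ethoxycarbonyl member has an ethyl ester group there, attached through its carbonyl carbon, and the isopropyl member has an isopropyl group, attached through the carbon that bears its two methyl groups. Each product is a bicyclic lactone with C5 and C7 as bridgeheads. Three bridges link them: the carbonyl carbon with the former ring oxygen, the pair C1 and C2, and the pair C9 and C3, which holds the double bond.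

The zero of both barriers is the separated molecules; no structure is optimised anew for either level: the geometries are those of B3LYP-D3(BJ)/def2-SVP; two barriers that lie 1.0 kcal/mol or less apart count as too close to call; every barrier below is an electronic energy in the gas phase.

The barriers at B3LYP-D3(BJ)/def2-SVP are 13.9 kcal/mol for the ethoxycarbonyl member and 18.3 kcal/mol for the isopropyl member; between the two lies a gap of 4.4 kcal/mol, the ethoxycarbonyl member being the lower.

At B3LYP-D3(BJ)/def2-TZVP the calculation gives 18.6 kcal/mol for the ethoxycarbonyl member and 22.4 kcal/mol for the isopropyl member; the gap is 3.8 kcal/mol, and the lower barrier is the ethoxycarbonyl member's.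

Set against B3LYP-D3(BJ)/def2-SVP, B3LYP-D3(BJ)/def2-TZVP moves the ethoxycarbonyl member's barrier by +4.7 kcal/mol and the isopropyl member's by +4.1 kcal/mol; the gap between the two, counted as the isopropyl member's barrier less the ethoxycarbonyl member's, changes from +4.4 kcal/mol to +3.8 kcal/mol, by 0.6 kcal/mol.

Among 178 counted pairs that 125 reactions of the class form, the median size of a barrier's move is 4.0 kcal/mol, that of a gap's move 0.4 kcal/mol; 0.9 kcal/mol or less holds for eight of ten gaps; the order that is called at B3LYP-D3(BJ)/def2-SVP, in 128 pairs, stands at B3LYP-D3(BJ)/def2-TZVP in 116, is turned round in 1 and is too close to call in 11; this pair is one of those counted.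

Turning to a further pair of the class, the gap at B3LYP-D3(BJ)/def2-SVP carries over to B3LYP-D3(BJ)/def2-TZVP as it is, within 0.9 kcal/mol in eight cases of ten; a barrier by itself moves by 4.0 kcal/mol in the median, at least twice as far as a gap (0.4 kcal/mol); these numbers leave aside how near either level comes to the truth.

With 0.6 kcal/mol, the move of this pair's gap lies within the 0.9 kcal/mol that eight of ten keep; the ethoxycarbonyl member has the lower barrier at B3LYP-D3(BJ)/def2-SVP and at B3LYP-D3(BJ)/def2-TZVP alike: the order holds.

How often such an estimate holds was counted on some computed cases of the class; for further cases it may hold less often.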